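The reaction is `C=[C:9](C)[C:6](=O)[O:5][C:7](=O)O>>C=[C:9](C)[C:7](=O)O.O=[C:6]=[O:5]`. The steps of one class all share one pattern of changing bonds between the same elements; in this step a carbon-carbon bond forms, a carbon-carbon bond breaks, a carbon-oxygen bond breaks and a carbon-oxygen single bond becomes a double bond; the members are steps that start from one molecule, taken from two public data sets and computed anew. In the steps of one class the same bonds change and the same ones share an atom; the members have at most 10 non-hydrogen atoms.

Start with the groups at the reacting atoms. C9 is an alkene carbon: it carries a methyl group and a double bond to a methylene end, and its remaining bond goes to C6. C6 is a carbonyl carbon, with its own carbonyl oxygen and a single bond to the bridging oxygen O5. On the other side of O5 sits C7, another carbonyl carbon, which also bears a hydroxyl group. The starting molecule is a mixed anhydride of methacrylic acid and carbonic acid, with O5 as the link. Four bonds change in this one step: C7-C9 forms, C6-C9 breaks, C7-O5 breaks, and C6-O5 rises to a double bond. At the saddle point, C9, C6, O5 and C7 form a ring of four atoms. The new bond from C9 to C7 gives methacrylic acid, where C9 now bears the carboxylic acid group built on C7. C6 ends as the centre of carbon dioxide, double-bonded to O5 and to its carbonyl oxygen.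

Barriers from the minimum at the reactant end of the path, in electronic energy, in the gas phase, on geometries optimised at B3LYP-D3(BJ)/def2-SVP. This step's barrier reads 68.2 kcal/mol at B3LYP/def2-SVP and 66.4 kcal/mol at B3LYP-D3(BJ)/def2-SVP, a move by -1.8 kcal/mol. Eight of ten of the 107 steps of its class computed alike show a move between -2.2 kcal/mol and -0.3 kcal/mol, with a median of -1.2 kcal/mol: this step lies inside that span. For a next step computed alike expect the barrier at B3LYP-D3(BJ)/def2-SVP within 1.0 kcal/mol of its barrier at B3LYP/def2-SVP plus the class's median: in the class itself that held for eight of ten or more of the steps. Left as it stands, this step's 68.2 kcal/mol at B3LYP/def2-SVP lies 1.8 kcal/mol from its barrier at B3LYP-D3(BJ)/def2-SVP; once the median is added the distance is 0.6 kcal/mol (the sum: 67.0 kcal/mol): within the allowance. This step is itself among the 107 steps counted.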